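The methoxy member: `C=C/[CH:2]=[N+:5](/C)[CH2-:4].CO[C:8]#[CH:9]>>C=C[C@H:2]1[N:5](C)[CH2:4][C:8](OC)=[CH:9]1`

The 2-pyridyl member: `C=C/[CH:2]=[N+:5](/C)[CH2-:4].c1ccc([C:8]#[CH:9])nc1>>C=C[C@@H:2]1[N:5](C)[CH2:4][C:8](c2ccccn2)=[CH:9]1`

Taken from left to right as drawn, the one reaction is a 1,3-dipolar cycloaddition of an azomethine ylide to an alkyne and so is the other.

The azomethine ylide is the same on the left-hand side of both reactions: a vinyl group on C2, a methyl group on N5, a positive charge on N5 and a negative charge on the methylene carbon C4. Beside it stands a terminal alkyne, with its hydrogen on C9 and its substituent on C8. On the right-hand side of each reaction stands one neutral molecule, built on a five-membered ring of C2, N5, C4, C8 and C9. Two new bonds close that ring: C2-C9 forms and C4-C8 forms. C2-N5 drops to a single bond, and C9-C8 is a triple bond on the left and a double bond on the right. No pair of atoms bonded on the left is parted on the right. The one group that is changed sits directly on C8, an atom whose bonds change: on the alkyne carbon on the left, on the ring alkene carbon on the right. In the methoxy member, an oxygen joins C8 and carries a methyl group. In the 2-pyridyl member, C8 is bonded to a pyridine ring at the carbon next to the ring nitrogen.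

Neither the kind of energy nor the medium changes: each number is an electronic reaction energy in the gas phase; either member's reaction energy is a difference between the separate, relaxed molecules of the two sides: right-hand side less left-hand side; the four numbers rest on the structures optimised at B3LYP-D3(BJ)/def2-SVP; two reaction energies within 1.0 kcal/mol of each other are too close to call; otherwise the more negative one is named as the lower.

At B3LYP-D3(BJ)/def2-SVP the methoxy member shows a reaction energy of -87.5 kcal/mol, the 2-pyridyl member one of -81.2 kcal/mol; the methoxy member's reaction energy is the lower of the two, by 6.3 kcal/mol.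

At B3LYP-D3(BJ)/def2-TZVP the reaction energy of the methoxy member is -80.6 kcal/mol and that of the 2-pyridyl member -73.5 kcal/mol, so that the methoxy member lies 7.1 kcal/mol lower.

The 2-pyridyl member's reaction energy less the methoxy member's equals the energy of an exchange on paper, in which the 2-pyridyl member's reaction runs forwards and the methoxy member's backwards.

The methoxy member's reaction energy shifts by +6.9 kcal/mol between B3LYP-D3(BJ)/def2-SVP and B3LYP-D3(BJ)/def2-TZVP; the 2-pyridyl member's shifts by +7.7 kcal/mol; that takes the difference from +6.3 kcal/mol to +7.1 kcal/mol: a change of 0.8 kcal/mol.

For 545 pairs from 374 reactions of the class, signs aside, the median is 7.3 kcal/mol for a reaction energy's shift and 0.5 kcal/mol for a difference's change, and 0.9 kcal/mol bounds the change in eight pairs out of ten; for the 468 pairs that can be ranked at B3LYP-D3(BJ)/def2-SVP, the ranking at B3LYP-D3(BJ)/def2-TZVP is the same in 448, reversed in none and too close to call in 20; this pair is part of that count.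

If a further pair from the class is to be judged, the difference at B3LYP-D3(BJ)/def2-SVP serves as the estimate at B3LYP-D3(BJ)/def2-TZVP, to within 0.9 kcal/mol eight times out of ten; in 448 of the 468 ranked pairs the lower member stays the same; the 0.5 kcal/mol of a difference compares with 7.3 kcal/mol for a reaction energy on its own: at least double; what is measured is the change of level, not the error of either level.

For this pair the rule is off by 0.8 kcal/mol, a miss within the 0.9 kcal/mol that covers eight pairs in ten; and the methoxy member keeps the lower reaction energy from B3LYP-D3(BJ)/def2-SVP to B3LYP-D3(BJ)/def2-TZVP.

How often such an estimate holds was counted on some computed cases of the class; for further cases it may hold less often.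

The reaction energies are better taken from ωB97M-V/def2-TZVP, which on the same geometries gives -93.3 kcal/mol for the methoxy member and -85.7 kcal/mol for the 2-pyridyl member.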